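Look at what the reacting atoms carry in the reaction as drawn: `CO[C:3]1=[N:7][C@@H:9](c2ccc(C(C)=O)cc2)[CH2:2]1>>CO[C:3](/[N:7]=[CH:9]/c1ccc(C(C)=O)cc1)=[CH2:2]`. C3 carries a methoxy group, joined through its oxygen, and it is also the carbon of the double bond to N7. N7 carries nothing beyond its two neighbours, C3 and C9. C9 carries one hydrogen and an aryl group, a benzene ring with an acetyl group para to the point of attachment. C2 is a plain methylene group that links C3 and C9, with two hydrogens and nothing else on it. The reactant holds a four-membered ring of one nitrogen and three carbons. The step drawn here, read from left to right, is a four-electron ring opening of a 1-azetine.

Go through the two sides atom by atom. One bond breaks: C2-C9, the ring bond between the methylene carbon and the carbon that bears the aryl group. Nothing new is joined, and every bond of the product links atoms that were already neighbours in the ring. C2-C3, a single bond in the reactant, rises to a double bond, and C2 ends up as a terminal methylene group. N7-C9, also single in the reactant, rises to a double bond. C3-N7 drops to a single bond. The product is therefore an open chain of four atoms, running C2, C3, N7, C9, with a double bond at each end and a single bond in the middle. No hydrogen moves: C2 keeps its two and C9 keeps its one. The methoxy group stays on C3, which is now a carbon of a carbon-carbon double bond. The aryl group stays on C9, and the acetyl group on that benzene ring is untouched. C9 is a stereocentre in the reactant as drawn, with four different groups on it. In the product C9 is a double-bond carbon, and that stereocentre is gone. The product is an isomer of the reactant, so the whole change is a reshuffling of bonds among these four atoms.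

How far a bond has come means the share that it has made of its change in Wiberg bond order between the path's two ends; energies are electronic, at B3LYP-D3(BJ)/def2-SVP, in the gas phase, counted from the minimum at the reactant end of the path. 29.0 kcal/mol up to the saddle point, -1.2 kcal/mol from end to end of the path. The saddle point in numbers: C2-C9 2.16 Å (bond order 0.53). 49%: so far the breaking bond has come at the saddle point; over 284 steps of the class, computed alike, the median is 46%, and the middle eight tenths run from 44% to 50%: this step lies at the upper edge of that span, within a point of its end. Up to a reaction energy of -6.2 kcal/mol, their median, these steps make up the more downhill half, with saddle points at a median of 45%; the other half at 47%: in this class the bonds have come less far at the saddle points of the more downhill steps; this step is of the less downhill half. Beside two other classes computed alike, from the most downhill on, each with its median reaction energy and the median of how far the bonds have come at its saddle points: a 1,3-dipolar cycloaddition of a nitrile imine to an alkyne, 149 steps: -107.9 kcal/mol, 15%; a Claisen-type [3,3]-sigmatropic rearrangement of an allyl vinyl or allyl aryl ether, sulfide or amine, 2,117 steps: -16.3 kcal/mol, 44%; this step's class, 284 steps: -6.2 kcal/mol, 46%. On a next step of this step's class allow for 4 points to either side of the class's median: eight of ten or more of its steps lie within that; less far the more downhill that next step is. On the same geometries the more reliable ωB97M-V/def2-TZVP gives this step a barrier of 34.4 kcal/mol and a reaction energy of +5.5 kcal/mol. In electronic energy the path therefore ends above its start, not below. A path's ends need not be the lowest conformers: between the lowest located minima of the two sides, ωB97M-V/def2-TZVP gives an electronic reaction energy of +1.7 kcal/mol. At ωB97M-V/def2-TZVP the median reaction energy for this step's class would be about -1 kcal/mol in place of -6.2 kcal/mol.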